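`c1ccc(C[N:7]=[N+:6]=[N-:5])cc1.FC(F)(F)[C:4]#[CH:9]`

In the azide, N7 carries the benzyl group through its methylene carbon, N6 stands in the middle of the chain with a formal positive charge, and N5 is the terminal nitrogen with a formal negative charge. In the alkyne, C4 carries the trifluoromethyl group and C9 carries the hydrogen. The reaction as drawn joins these two molecules: `c1ccc(C[N:7]=[N+:6]=[N-:5])cc1.FC(F)(F)[C:4]#[CH:9]>>FC(F)(F)[c:4]1[n:5][n:6][n:7](Cc2ccccc2)[cH:9]1`

The step drawn here, read from left to right, is a 1,3-dipolar cycloaddition of an azide to an alkyne.

Two bonds form, N7-C9 and N5-C4. The labels show which end of the azide meets which end of the alkyne: the nitrogen with the benzyl group meets the carbon with the hydrogen, and the terminal nitrogen meets the carbon with the trifluoromethyl group. N6 stays bonded to N7 and to N5, and C4 stays bonded to C9, which is drawn as a triple bond in the alkyne and as a ring bond in the product.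

The product holds a five-membered ring of three nitrogens and two carbons. The trifluoromethyl group stands on the ring carbon next to N5, and the hydrogen stands on the ring carbon next to N7, where the benzyl group sits. Every atom of the two molecules is still present in the product, and the benzene ring is drawn alike on both sides.

From here on, energies and bond orders enter the account. The level is B3LYP-D3(BJ)/def2-SVP in the gas phase, the energies are given in electronic energy and a barrier is counted from the complex of the two partners, unless something else is named. Charges are IAO charges and bond orders are Wiberg bond orders in the IAO basis.

How high is the climb to the transition state?

The computed climb comes out as a 15.9 kcal/mol barrier at B3LYP-D3(BJ)/def2-SVP in the gas phase, in electronic energy, above the complex of the two partners. Beside it stands a 19.1 kcal/mol barrier at ωB97M-V/def2-TZVP//B3LYP-D3(BJ)/def2-SVP in the gas phase, in electronic energy, above the complex of the two partners.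

Where on the path does this transition state lie?

31% of the stretch of the path in which the bonds change lies before the transition state. Look at N7 and C9, and at N5 and C4, in that structure: the point at 31% of the stretch of the path in which the bonds change has an electronic energy at B3LYP-D3(BJ)/def2-SVP in the gas phase of 15.9 kcal/mol above the complex of the two partners, with 2.13 Å for N7-C9 (bond order 0.30), 2.25 Å for N5-C4 (0.26).

How far have the forming bonds come at the transition state?

Early or late is judged here by the bond orders: on average the two forming bonds have come 21% of their way at the transition state (early under 40%, late over 60%), which makes it early; the place on the way, in per cent of the stretch, is a second measure. The path has a single stage.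

Beyond the transition state, look again at N7-C9 and N5-C4: the point at 97% of the stretch of the path in which the bonds change has an electronic energy at B3LYP-D3(BJ)/def2-SVP in the gas phase of 53.7 kcal/mol below the complex of the two partners, with 1.43 Å for N7-C9 (bond order 1.20), 1.44 Å for N5-C4 (1.22).

At 97% of that stretch the path is not yet at its end: the energy there lies 22.2 kcal/mol above the minimum at the product end of the path. For the whole step the calculation gives a -75.9 kcal/mol reaction energy at B3LYP-D3(BJ)/def2-SVP in the gas phase, in electronic energy, between the minima at the two ends of the path.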